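`C1CC1[CH:3]=[O+:5][BH3-:7]`

A three-membered cyclopropyl ring stands on the carbonyl carbon C3, and a boron group stands on the carbonyl oxygen O5: `C1CC1[CH:3]=[O+:5][BH3-:7]>>C1CC1[CH2:3][O:5][BH2:7]`. As drawn, from left to right, this step is a hydride shift from boron to carbon in the Lewis adduct of a borane and a carbonyl compound.

The left side is one molecule, `[BH3-:7][O+:5]=[CH:3]C1CC1`. O5, with three bonds, carries a formal positive charge, and B7, with four bonds, carries a formal negative charge. C3 is double-bonded to O5 and bears one hydrogen of its own. B7 bears three hydrogens, and H7 is one of them. The right side is also one molecule, `[BH2:7][O:5][CH2:3]C1CC1`, drawn with no formal charges. The H7-C3 bond is new on this side, and the B7-H7 bond is gone. C3-O5 drops to a single bond. C3 now bears two hydrogens, the former H7 among them, and B7 bears two.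

Throughout this class one molecule becomes another; everything here is at B3LYP-D3(BJ)/def2-SVP in the gas phase, the geometries and harmonic frequencies too; each reaction energy is the difference between the reactant and the product, each at its lowest located minimum: what the product side has, less what the reactant side has; 298.15 K, every species an ideal gas at 1 atm. The correction of this step is +2.5 kcal/mol: its reaction energy is -33.0 kcal/mol in electronic energy and -30.5 kcal/mol in free energy. By itself the entropy term is +0.4 kcal/mol: no molecule is gained or lost, so little free motion is traded for vibration or back; the remaining +2.1 kcal/mol of the correction comes from zero-point energy and thermal enthalpy. Across all classes, over 14,077 computed steps in which one molecule becomes another (none larger than 26 non-hydrogen atoms), 0.0 kcal/mol is the median correction, and from -1.7 kcal/mol to +2.8 kcal/mol lie four in five; for a step whose class is not counted, that gives: the electronic reaction energy as it stands, margin 2.8 kcal/mol. In this one class 253 steps are counted: median correction +2.8 kcal/mol, four fifths of them between +1.7 kcal/mol and +3.7 kcal/mol; this step's own correction lies inside that range. Knowing the class sharpens the estimate: add 2.8 kcal/mol to the electronic reaction energy of a further step to reach the one in free energy, margin 1.1 kcal/mol, that range's farthest reach from its median; neither margin says how accurate a reaction energy is at this level: each measures the spread of the correction. This step by the coarser rule: -33.0 kcal/mol unchanged, against -30.5 kcal/mol from the calculation, a gap of 2.5 kcal/mol, inside that rule's margin of 2.8 kcal/mol. By the class's median, -33.0 kcal/mol plus 2.8 kcal/mol, the estimate for this step is -30.2 kcal/mol: a gap of 0.3 kcal/mol to the computed -30.5 kcal/mol, inside the class's margin of 1.1 kcal/mol; here the class's rule comes nearer.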